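`C[C:7]1=[CH:6][NH:8][C:2](=O)[CH2:9]1`

Before any energy is trusted, what has to happen to the atoms? C2-H9 forms, C9-H9 breaks and N8-C2 breaks. That is the whole list of bonds made and lost in `C[C:7]1=[CH:6][NH:8][C:2](=O)[CH2:9]1>>[H]/[N:8]=[CH:6]/[C:7](C)=[CH:9]\[CH:2]=O`.

The starting material `C[C:7]1=[CH:6][NH:8][C:2](=O)[CH2:9]1` is a ring of five atoms as drawn: N8, C2, C9, C7 and C6, with a carbonyl oxygen on C2 and a methyl group on C7. H9 sits on C9, next to the carbonyl carbon. It moves to C2, and the amide link N8-C2 is lost, so the ring opens and C2 ends as an aldehyde carbon. The remaining bonds are redrawn along the chain. C7-C9 rises to a double bond. C7-C6 drops to a single bond. C6-N8 rises to a double bond. The product `[H]/N=C/C(C)=C\C=O` is an open chain with an imine at one end and an aldehyde at the other.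

What does the saddle point look like? There the reacting atoms form a ring of six atoms.

How high is the barrier, and by what convention is it counted? That has to be fixed before a number can mean anything: unless something else is named, an energy here is an electronic energy at B3LYP-D3(BJ)/def2-SVP in the gas phase, and a barrier is counted from the minimum at the reactant end of the path. The saddle point and the minima on both sides of it were optimised at that level, and every other level is a single point on those structures.

Which questions are then open? What does the barrier become once the dispersion term is left out, and what at the two levels that carry another functional and another basis set?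

Take the nearest relative of the geometry's own level. There the calculation finds a barrier of 58.6 kcal/mol in electronic energy above the minimum at the reactant end of the path at B3LYP/def2-SVP//B3LYP-D3(BJ)/def2-SVP in the gas phase. Set against the starting value, in electronic energy in the gas phase, the change from B3LYP-D3(BJ)/def2-SVP to B3LYP/def2-SVP//B3LYP-D3(BJ)/def2-SVP moves the barrier, counted from the minimum at the reactant end of the path, by 0.0 kcal/mol, which counts as about the same.

Next in line, the single points yield a barrier of 59.6 kcal/mol in electronic energy above the minimum at the reactant end of the path at M06-2X/def2-TZVP//B3LYP-D3(BJ)/def2-SVP in the gas phase. How large is that difference? In electronic energy in the gas phase, the change from B3LYP-D3(BJ)/def2-SVP to M06-2X/def2-TZVP//B3LYP-D3(BJ)/def2-SVP moves the barrier, counted from the minimum at the reactant end of the path, by 0.9 kcal/mol, which counts as about the same.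

One level remains, and for it the computed result is a barrier of 59.3 kcal/mol in electronic energy above the minimum at the reactant end of the path at ωB97M-V/def2-TZVP//B3LYP-D3(BJ)/def2-SVP in the gas phase. As for its distance from the starting value, in electronic energy in the gas phase, the change from B3LYP-D3(BJ)/def2-SVP to ωB97M-V/def2-TZVP//B3LYP-D3(BJ)/def2-SVP moves the barrier, counted from the minimum at the reactant end of the path, by 0.7 kcal/mol, which counts as about the same.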